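Take the bonds that have to be made and broken in `O=[C:3]([N:9]=[N+:4]=[N-:6])[c:5]1ccccc1C1CCC1>>[N:6]#[N:4].O=[C:3]=[N:9][c:5]1ccccc1C1CCC1`. C5-N9 forms, C5-C3 breaks and N9-N4 breaks. Read the labels with me. On the left, C3 is a carbonyl carbon bonded to the ring carbon C5 and to N9, and N9 carries the chain of N4 and N6. On the right, N4 and N6 have left as a molecule of nitrogen, C5 is bonded to N9, N4-N6 rises to a triple bond, and C3-N9 rises to a double bond. The six-membered ring keeps its four-membered carbon ring on the atom next to C5.

The step drawn here, read from left to right, is a Curtius rearrangement.

So what do you want to know about this step? How high is its saddle point? And when someone quotes you "the barrier", which number do they mean? There is one saddle point here and several kinds of energy, so what does each kind say?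

Let us agree on the ground: barriers are counted from the reactant at its lowest located minimum; unless something else is named they are given in electronic energy, in the gas phase, at ωB97M-V/def2-TZVP//B3LYP-D3(BJ)/def2-SVP. Start from the bare electronic energy, where the saddle point has a barrier of 27.7 kcal/mol in electronic energy above the reactant at its lowest located minimum at ωB97M-V/def2-TZVP//B3LYP-D3(BJ)/def2-SVP in the gas phase.

Now bring in the zero-point energy. You then have a barrier of 24.5 kcal/mol in electronic energy with zero-point energy above the reactant at its lowest located minimum at ωB97M-V/def2-TZVP//B3LYP-D3(BJ)/def2-SVP in the gas phase.

What about enthalpy? Here the step has a barrier of 25.1 kcal/mol in enthalpy above the reactant at its lowest located minimum at ωB97M-V/def2-TZVP//B3LYP-D3(BJ)/def2-SVP in the gas phase.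

And the free energy, with every mode treated harmonically? You read a barrier of 23.8 kcal/mol in free energy (harmonic, 1 atm) above the reactant at its lowest located minimum at ωB97M-V/def2-TZVP//B3LYP-D3(BJ)/def2-SVP in the gas phase.

What if the low modes are treated after Grimme? Then the step has a barrier of 24.0 kcal/mol in free energy (low modes after Grimme, 1 atm) above the reactant at its lowest located minimum at ωB97M-V/def2-TZVP//B3LYP-D3(BJ)/def2-SVP in the gas phase.

One term remains, the standard state. A standard state is the reference condition, a fixed pressure or a fixed concentration of each dissolved species, to which a free energy is referred. Move the harmonic free energy to the concentration reference, and you find a barrier of 23.8 kcal/mol in free energy (harmonic, 1 M) above the reactant at its lowest located minimum at ωB97M-V/def2-TZVP//B3LYP-D3(BJ)/def2-SVP in the gas phase. The treatment after Grimme, on that same reference, comes to a barrier of 24.0 kcal/mol in free energy (low modes after Grimme, 1 M) above the reactant at its lowest located minimum at ωB97M-V/def2-TZVP//B3LYP-D3(BJ)/def2-SVP in the gas phase.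

Where does the step lead? The path ends with a reaction energy of -58.0 kcal/mol in electronic energy between the minima at the two ends of the path at ωB97M-V/def2-TZVP//B3LYP-D3(BJ)/def2-SVP in the gas phase. The same path shows a reaction energy of -49.8 kcal/mol in electronic energy between the minima at the two ends of the path at B3LYP-D3(BJ)/def2-SVP in the gas phase.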